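Student: What does a forecast made from the structures alone say about this step, and how does the calculation answer it, item by item?

Tutor: The forecaster's first thought on seeing the structures was that the carbon changing partners would have nothing to help it. Let me put the drawing down so that you can see what it was looking at. The whole step is `[H]/[N:5]=[CH:3]/OC.C[CH2:9][CH2:6][OH:2]>>[O:2]=[CH2:6].CO[CH:3]([NH2:5])[CH2:9]C`. The reactants are `[H]/[N:5]=[CH:3]/OC` and `C[CH2:9][CH2:6][OH:2]`, and the products are `[CH2:6]=[O:2]` and `C[CH2:9][CH:3]([NH2:5])OC`. Read off the labels: O2-H2 breaks and H2-N5 forms, so the hydroxyl hydrogen sits on nitrogen in the product. C6-C9 breaks and C9-C3 forms, so the methyl-bearing carbon C9 is bonded to C3 in the product. C6-O2 rises to a double bond, and C3-N5 drops to a single bond. At the saddle point the reacting atoms form a ring of six atoms.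

Now the reasoning. The forecaster reasoned that C9 is a plain saturated alkyl carbon with no neighbouring pi system or carbonyl group to support it. It expected C9 to be close to five-coordinate at the saddle point, with poor overlap to both partners. The forecaster argued that the methoxy group on C3 would feed electron density into the carbon-nitrogen double bond, and that C3 would therefore be a poorer place for a carbon to attach. From both thoughts it expected a barrier above that of ordinary ene-type transfers.

On the geometry, the forecaster pictured H2 largely on the nitrogen at the saddle point, with O2-H2 stretched accordingly. It thought that the oxygen would then carry alkoxide character and should push the alkyl group out. It expected C6-C9 to be strongly elongated as well. The forecaster concluded that the transition state would be late, since it pictured both breaking bonds as advanced.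

The saddle point and the energies are the RGD1 data set's: electronic energies at B3LYP-D3/TZVP in the gas phase, each side as the set optimised it, each molecule on its own. The set assigned the saddle point to this reaction with a trained classifier and reports no path followed from it at a DFT level. Bond orders (Wiberg, IAO basis) and IAO charges are ours, at B3LYP-D3(BJ)/def2-SVP on the set's geometries.

Take the geometry before the energies. For the carbon-carbon bond that breaks, the optimised saddle point has C6-C9 measuring 2.22 Å at the transition state. The forecast of 2.10 Å for C6-C9 is 0.12 Å shorter than the calculated value and counts as a hit. Further round the ring is the bond from oxygen to hydrogen, and here the structure shows O2-H2 measuring 1.53 Å. On that length, the forecast of 1.50 Å for O2-H2 is 0.03 Å shorter than the calculated value and counts as a hit. The two forming bonds complete the picture, with C9-C3 measuring 2.48 Å and H2-N5 measuring 1.07 Å.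

Lengths alone do not tell how far each bond has changed, and the bond orders speak to that. For the two bonds to hydrogen: O2-H2 has made 79% of its change in bond order, and H2-N5 has made 75% of its change in bond order. For the two bonds of C9: C6-C9 has made 56% of its change in bond order, and C9-C3 has made 28% of its change in bond order. C6-C9 is further along than C9-C3 at the transition state. On average the four forming and breaking bonds stand at 60% of their change in bond order at the transition state. As to where the saddle point stands between the two sides, the blind forecast that the transition state would be late does not hold: the transition state is central.

Now the energies. Between the two sides the data set has a reaction energy of 3.8 kcal/mol. For the way back there is a reverse barrier above the separate products that comes to 57.6 kcal/mol. In the forward direction the calculation finds a barrier of 61.4 kcal/mol above the separate reactants. The blind forecast of 80.0 kcal/mol for the barrier lies 18.6 kcal/mol over the calculated value. A second calculation, at the more reliable ωB97M-V/def2-TZVP//B3LYP-D3(BJ)/def2-SVP and with each molecule at its lowest located minimum, gives this step a forward barrier of 71.5 kcal/mol.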